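`N#C[C:3]#[N+:6][N-:5]c1ccccc1.[CH2:8]=[O:1]`

The ring of atoms in which the bonds change holds five members at the saddle point, C3, N6, N5, C8 and O1, and these atoms come from the two molecules of this reaction: `N#C[C:3]#[N+:6][N-:5]c1ccccc1.[CH2:8]=[O:1]>>N#C[C:3]1=[N:6][N:5](c2ccccc2)[CH2:8][O:1]1`. As drawn, from left to right, this step is a 1,3-dipolar cycloaddition of a nitrile imine to a carbonyl group.

The nitrile imine supplies a chain of three reacting atoms. C3, at one end, carries a cyano group and is drawn with a triple bond to N6. N6 bears the formal positive charge and is joined by a single bond to N5, the other end of the chain, which bears the formal negative charge and a phenyl group. The partner is formaldehyde, in which C8 carries two hydrogens and is drawn with a double bond to O1. The drawing pairs C3 with O1 and N5 with C8. Two bonds form, C3-O1 and N5-C8. O1-C8 drops to a single bond, and C3-N6 drops to a double bond. New in the product is a neutral five-membered ring: C3 bears the cyano group, O1 and a double bond to N6, N5 bears the phenyl group and C8, and C8 is a methylene carbon between N5 and O1.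

Both barriers start from the separated molecules; B3LYP-D3(BJ)/def2-SVP is the level of geometries, harmonic frequencies and energies alike; the gases are ideal, 1 atm each, 298.15 K; in this class two molecules meet at the saddle point. Three terms lead from the electronic barrier to the free energy of activation: zero-point energy, thermal enthalpy, and minus the temperature times the entropy, each as a change. The electronic barrier of this step, 2.5 kcal/mol, becomes 14.4 kcal/mol in free energy: the correction amounts to +11.9 kcal/mol. Taken alone the entropy term amounts to +11.3 kcal/mol; joining two freely moving molecules into one unit at the saddle point trades translation and rotation for vibration. Four in five corrections among 60 counted steps of this class fall between +12.8 kcal/mol and +15.1 kcal/mol; the median is +13.8 kcal/mol; the step told here lies under that range. The class's lesson for a further step: electronic barrier plus 13.8 kcal/mol for the barrier in free energy; a margin of 1.3 kcal/mol covered at least four in five counted steps. Here: 16.3 kcal/mol by the sum, 14.4 kcal/mol by the calculation: 1.9 kcal/mol apart, outside the margin.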